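Look at what hangs on the reacting atoms in `C/[CH:8]=[C:6](/O)[N:5](N)[C:9](=O)O`. N5 carries three things: an amino group, the carboxyl carbon C9, and the enol carbon C6. C6 bears a hydroxyl group and is double-bonded to C8, which holds a methyl group and one hydrogen. C9 is the carbon of a carboxylic acid group, bound to nitrogen in the reactant.

Both channels shift that acid group from nitrogen to carbon. N5-C9 breaks and C9-C8 forms. C6-C8 drops to a single bond, and N5-C6 rises to a double bond. The four atoms C8, C6, N5 and C9 make up a four-membered ring at the saddle point. Written out, channel 1 is `C/[CH:8]=[C:6](/O)[N:5](N)[C:9](=O)O>>C[CH:8]([C:9](=O)O)/[C:6](O)=[N:5]/N`.

The bonds are the same in the two channels, so the fork lies in the product. Channel 1 gives `C[CH:8]([C:9](=O)O)/[C:6](O)=[N:5]/N` and channel 2 gives `C[C@@H:8]([C:9](=O)O)/[C:6](O)=[N:5]\N`. The two differ in the side of the new N5-C6 double bond on which the amino group is drawn.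

What would one say from the drawings alone? The forecaster reasoned that the carboxyl group must sit on the C8 side of N5 to reach its new carbon, which would put the amino group next to the hydroxyl group. The forecaster thought that this arrangement belongs to channel 1, and that the hydroxyl proton could lean on the amino nitrogen there. For channel 2 the forecaster pictured the amino group wedged beside C8 and the migrating carboxyl group, with the nitrogen lone pair expected to repel the oxygen lone pairs. The forecaster expected that channel 1 would have the lower barrier, by a clear margin.

Now the saddle points themselves. The geometry of the first shows C9-C8 at 2.14 Å and N5-C9 at 1.50 Å at the transition state of channel 1. The geometry of the second shows C9-C8 at 2.09 Å and N5-C9 at 1.51 Å at the transition state of channel 2. A word on bookkeeping comes next: the bond orders are of Wiberg's kind, in the IAO basis and the charges are IAO charges, at B3LYP-D3(BJ)/def2-SVP on the data set's geometries. On where these saddle points stand between the two sides: the transition state is early in both channels.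

Energies need a convention: unless something else is named, an energy here is an electronic energy at B3LYP-D3/TZVP in the gas phase, and a barrier is counted from the reactant as the data set optimised it on its own. The energies are the RGD1 data set's own, at B3LYP-D3/TZVP; the set assigned each saddle point to its reaction with a trained classifier and reports no path followed from any of them at a DFT level; bond orders and charges are ours, at B3LYP-D3(BJ)/def2-SVP on the data set's geometries.

On which barrier is which: the blind forecast that channel 1 would have the lower barrier does not hold: the barrier in electronic energy at B3LYP-D3/TZVP in the gas phase (above the reactant as the data set optimised it on its own) on channel 1, 47.4 kcal/mol, is higher than that on channel 2, 44.9 kcal/mol. Put as a difference, the barrier in electronic energy at B3LYP-D3/TZVP in the gas phase (above the reactant as the data set optimised it on its own) of channel 2 lies 2.5 kcal/mol below that of channel 1. The calculation's verdict is that channel 2 is favoured over channel 1, of the channels that the data set holds from this reactant. On the size of the gap: the blind forecast of 5.0 kcal/mol for the gap by which channel 1 would lie below the other, both barriers taken in electronic energy at B3LYP-D3/TZVP in the gas phase (above the reactant as the data set optimised it on its own), came out 7.5 kcal/mol too large.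

Do the products tell the two channels apart? The calculation finds that the reaction energy in electronic energy at B3LYP-D3/TZVP in the gas phase (between the molecules of the two sides, each as the data set optimised it on its own) on channel 1, -11.0 kcal/mol, and that on channel 2, -10.7 kcal/mol, are about the same.

What then differs in the four-membered ring? A good deal of it is shared: the two channels are about the same in the N5-C9 distance, the charge on C9, the charge on N5 and the charge on C8, all at the transition state. The forming bond is the item that separates the two pictures: C9-C8 at the transition state of channel 1, 2.14 Å, is longer than that bond at the transition state of channel 2, 2.09 Å.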